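`C[N-:9][N+:5]#[C:1]c1ccccc1.C[C:8]#[C:7]CO`

Two bonds have to be made in this step, C1-C7 and N9-C8, and none is drawn as broken: `C[N-:9][N+:5]#[C:1]c1ccccc1.C[C:8]#[C:7]CO>>C[n:9]1[n:5][c:1](-c2ccccc2)[c:7](CO)[c:8]1C`. The step drawn here, read from left to right, is a 1,3-dipolar cycloaddition of a nitrile imine to an alkyne.

In `C[N-:9][N+:5]#[C:1]c1ccccc1` a chain of three atoms, N9, N5 and C1, forms the reacting unit. N9 carries a methyl group and the formal negative charge, N5 carries the formal positive charge and a triple bond to C1, and C1 carries a phenyl group. In `C[C:8]#[C:7]CO` the triple bond C7-C8 joins two carbons, with a methyl group on C8 and a hydroxymethyl group on C7. Each of the two outer atoms of the chain finds one carbon of that triple bond: C1 pairs with C7, which bears the hydroxymethyl group, and N9 pairs with C8, which bears the methyl group. N5 enters no new bond. The product `C[c:8]1[c:7](CO)[c:1](-c2ccccc2)[n:5][n:9]1C` holds a five-membered ring, with the phenyl and hydroxymethyl groups on neighbouring ring atoms and a methyl group on each of two further neighbouring ring atoms. Going round that ring from N9, the atoms run N5, C1, C7, C8 and back to N9. C1-N5 and C7-C8, triple as drawn on the reactant side, both lie in the ring, as does N5-N9.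

For energies and bond orders the account turns to the calculation. Unless something else is named, barriers are counted from the complex of the two partners and given in electronic energy, in the gas phase, at B3LYP-D3(BJ)/def2-SVP. Throughout, by bond order is meant the Wiberg bond order in the IAO basis. The path runs in one stage.

Where does the transition state lie? 23% of the stretch of the path in which the bonds change lies before the transition state. How high is it? The climb comes out as a 9.8 kcal/mol barrier in electronic energy above the complex of the two partners at B3LYP-D3(BJ)/def2-SVP in the gas phase, set beside an 11.5 kcal/mol barrier in electronic energy above the complex of the two partners at ωB97M-V/def2-TZVP//B3LYP-D3(BJ)/def2-SVP in the gas phase. What share of their change in bond order have the forming bonds C1-C7 and N9-C8 made there? The two forming bonds have made 16% of their change in bond order at the transition state, on average: by that measure (under 40% early, over 60% late) it is early; where it lies on the way, in per cent of the stretch, is another measure.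

The distances to read along the path are those of C1-C7 and N9-C8: at 26% of the stretch of the path in which the bonds change, the electronic energy at B3LYP-D3(BJ)/def2-SVP in the gas phase is 9.7 kcal/mol above the complex of the two partners, with C1-C7 at 2.33 Å (bond order 0.24), N9-C8 at 2.35 Å (0.22). The same atoms, C1, C7, N9 and C8, are the ones to look at again: at 99% of that stretch the energy is -77.4 kcal/mol, with C1-C7 at 1.49 Å (bond order 1.21), N9-C8 at 1.42 Å (1.17). At 99% of that stretch the path is not yet at its end: the energy there lies 29.4 kcal/mol above the minimum at the product end of the path. The calculation gives a reaction energy that comes to -106.8 kcal/mol in electronic energy between the minima at the two ends of the path at B3LYP-D3(BJ)/def2-SVP in the gas phase.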